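`C[BH-:7](C)[N+:1](C(F)(F)F)=[CH2:5]>>C[B:7](C)[N:1](C(F)(F)F)[CH3:5]`

`C[BH-:7](C)[N+:1](c1cccc(Cl)c1)=[CH2:5]>>C[B:7](C)[N:1](c1cccc(Cl)c1)[CH3:5]`

The two reactions drawn here belong to one class: read from left to right, each is a hydride shift from boron to carbon in the Lewis adduct of a borane and an imine.

The trifluoromethyl member and the 3-chlorophenyl member share one reacting framework. In each reactant, B7 carries two methyl groups and the hydrogen H7 and is bonded to N1, and N1 is joined by a double bond to the methylene carbon C5. The drawing places a formal negative charge on B7 and a formal positive charge on N1, and the molecule as a whole is neutral. In both reactions, H7-C5 forms, B7-H7 breaks, and C5-N1 drops to a single bond. C5 ends as a methyl group on N1. The one group that is changed stands directly on N1: a trifluoromethyl group in the one member, a 3-chlorophenyl group in the other. N1 neither gains nor loses a neighbour, and it is bonded to both C5 and B7, the two atoms that exchange H7. The trifluoromethyl group is attached through a carbon bearing three fluorine atoms, the 3-chlorophenyl group through a carbon of a six-membered ring with chlorine at the meta position. Each product has no formal charges: three-coordinate B7 carries its two methyl groups and N1, and N1 carries B7, the new methyl group and the changed group.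

At 1.0 kcal/mol or less a gap counts as too close to call; both media use one set of geometries, optimised in the gas phase; all barriers here are electronic energies from one level, B3LYP-D3(BJ)/def2-SVP; both members' barriers are counted from the reactant at its lowest located minimum. In the gas phase the calculation gives 18.4 kcal/mol for the trifluoromethyl member and 24.6 kcal/mol for the 3-chlorophenyl member, a gap of 6.2 kcal/mol with the trifluoromethyl member as the lower. The trifluoromethyl member comes to a barrier of 21.5 kcal/mol in a conductor-like polarizable continuum model of acetonitrile, the 3-chlorophenyl member to one of 26.6 kcal/mol: the two lie 5.1 kcal/mol apart, and the trifluoromethyl member has the lower barrier. From the gas phase to the conductor-like model of acetonitrile the trifluoromethyl member's barrier moves by +3.1 kcal/mol and the 3-chlorophenyl member's by +2.0 kcal/mol; with its sign, as the 3-chlorophenyl member's barrier less the trifluoromethyl member's, the gap reads +6.2 kcal/mol and then +5.1 kcal/mol: a move of 1.1 kcal/mol. Across 115 counted pairs of 80 reactions in this class, the median size of a barrier's move is 2.7 kcal/mol, that of a gap's move 0.5 kcal/mol; 1.0 kcal/mol or less is the move of eight gaps in ten; 75 of the pairs have a gap that is called in the gas phase: in the conductor-like model of acetonitrile the order is kept in 65 of these, turned round in none and too close to call in 10; this pair is one of those counted. With a further pair of the class in view, take the gap in the gas phase as the estimate of the gap in the conductor-like model of acetonitrile, usually to within 1.0 kcal/mol; a single barrier is another matter: its median move, 2.7 kcal/mol, is at least twice the gap's, 0.5 kcal/mol; these numbers leave aside how near the continuum model comes to the truth. This pair's gap moves by 1.1 kcal/mol, beyond the allowance of 1.0 kcal/mol; and the order stands: the lower barrier is the trifluoromethyl member's in the gas phase and in the conductor-like model of acetonitrile.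

How often such an estimate holds was counted on some computed cases of the class; for further cases it may hold less often.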